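Question: for the rearrangement `C[C@:9]1([N:4](N)[CH2:3]O)N[N:7]1C>>C/[C:9](N[N:7](C)[CH2:3]O)=[N:4]\N`, what would one predict from the structures alone for the barrier, for the two distances to the migrating carbon and for the position of the transition state, and what does the calculation give?

The forecaster thought at once of a small ring opening coupled to a shift of the hydroxymethyl carbon from one nitrogen to another. The forecaster reasoned that the release of the ring and the new carbon-nitrogen double bond should place the product below the reactant. The forecaster argued that a saturated carbon would have to change partners between two nitrogens that are joined only through one carbon, and that this should demand much reorganisation. It reasoned that the lone pair on the nitrogen being left would help by beginning the double bond, and that the ring nitrogen could direct its own lone pair toward the incoming carbon. Even with that help the forecaster expected a costly step, since the shifting carbon could not use a pi system. For the geometry the forecaster pictured the carbon roughly between the two nitrogens, and it expected the old bond to be the shorter of the two. The forecaster judged the transition state to be central.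

Now the structures themselves. In the reactant `C[N:7]1N[C@:9]1(C)[N:4](N)[CH2:3]O`, C9 belongs to a ring of three atoms with N7 and a second nitrogen; N7 bears a methyl group. C9 also bears a methyl group and the exocyclic N4, and N4 bears an amino group and the hydroxymethyl carbon C3. In the product `C/[C:9](=[N:4]\N)N[N:7](C)[CH2:3]O` there is no ring. N7-C9 breaks, C3-N4 breaks, and C3-N7 forms. C9-N4 rises to a double bond. The reacting atoms C3, N4, C9 and N7 form a ring of four atoms at the transition state.

For the geometry of that ring the calculation gives lengths of 1.52 Å for N7-C9 and 2.49 Å for C3-N4 and 2.27 Å for C3-N7 at the transition state. Between the two contacts of the hydroxymethyl carbon, C3-N7 at the transition state, 2.27 Å, is shorter than C3-N4, 2.49 Å. The forecast that the old bond would be the shorter of the two does not hold.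

A word on terms: by bond order is meant the Wiberg bond order in the IAO basis, by charge the IAO charge, at B3LYP-D3(BJ)/def2-SVP on the data set's geometries. The calculation gives C3-N4 with a bond order of 0.31 at the transition state and C3-N7 with a bond order of 0.28. The ring bond appears as N7-C9 with a bond order of 0.79, and the bond beside it as C9-N4 with a bond order of 1.17. On how far each bond to C3 has come: C3-N4 has made 68% of its change in bond order, and C3-N7 has made 29% of its change in bond order. For the ring bond, N7-C9 has made 13% of its change in bond order. Over the set, on average the three forming and breaking bonds stand at 37% of their change in bond order. The charges on the two nitrogens are given as a charge of -0.45 e on N4 and a charge of -0.18 e on N7.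

The question of height needs a convention: barriers are counted from the reactant as the data set optimised it on its own; unless something else is named they are given in electronic energy, in the gas phase, at B3LYP-D3/TZVP. The saddle point and the energies, at B3LYP-D3/TZVP, come from the RGD1 data set, which assigned the saddle point to this reaction with a trained classifier and reports no path followed from it at a DFT level; ours, on the data set's geometries, are the bond orders and charges, at B3LYP-D3(BJ)/def2-SVP. The data set lists this step in the opposite direction: the side told here as the reactant is the one that it lists as the product, and the barrier told here is counted from the data set's own energies of the saddle point and of that side. The calculation gives a 74.8 kcal/mol barrier in electronic energy at B3LYP-D3/TZVP in the gas phase (above the reactant as the data set optimised it on its own). For the balance of the two sides it gives a reaction energy in electronic energy at B3LYP-D3/TZVP in the gas phase (between the molecules of the two sides, each as the data set optimised it on its own) that comes to -25.2 kcal/mol. The way back has, by the same calculation, a 100.0 kcal/mol reverse barrier in electronic energy at B3LYP-D3/TZVP in the gas phase (above the product as the data set optimised it on its own).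

The verdicts, item by item. On the barrier: the blind forecast of 42.0 kcal/mol for the barrier in electronic energy at B3LYP-D3/TZVP in the gas phase (above the reactant as the data set optimised it on its own) lies 32.8 kcal/mol under the calculated value. On the breaking bond to C3: the blind forecast of 2.02 Å for C3-N4 at the transition state is 0.47 Å shorter than the calculated value. On the forming bond to C3: the forecast of 2.18 Å for C3-N7 is 0.09 Å shorter than the calculated value and counts as a hit. On the position of the saddle point: the blind forecast that the transition state would be central does not hold: the saddle point is early.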